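Bonds to make, in `C[N-:6][N+:9]#[C:8]C(F)(F)F.CCC[CH:1]=[CH2:7]>>CCC[C@@H:1]1[C:8](C(F)(F)F)=[N:9][N:6](C)[CH2:7]1`: C8-C1 and N6-C7. The step drawn here, read from left to right, is a 1,3-dipolar cycloaddition of a nitrile imine to an alkene. Note to self, the nitrile imine first. Its chain runs through N6, N9 and C8. N6 has the formal negative charge and a methyl group, N9 has the formal positive charge, and C8 is triple-bonded to N9 and bears a trifluoromethyl group. The alkene is a terminal one: C7 is a bare methylene end, and C1 has one hydrogen and a propyl chain. Pairing matters here: the carbon with the trifluoromethyl group bonds to the carbon with the propyl chain, and the methyl-bearing nitrogen bonds to the methylene end. C1-C7 drops to a single bond. C8-N9 is drawn triple on the left and double on the right. The product is a ring of five atoms with no formal charges, N6 now having three single bonds and N9 a double bond to C8. C1 is a stereocentre in the product, drawn as one configuration, with a hydrogen, the propyl chain, C7 and C8 on it.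

A barrier is counted from the separated molecules; the barriers told here are electronic energies, all at B3LYP-D3(BJ)/def2-SVP; no structure was relaxed in a solvent model: each such model acts on the gas-phase geometries as they are. From the gas phase to a conductor-like polarizable continuum model of acetonitrile this step's barrier goes from 2.2 kcal/mol to 4.0 kcal/mol; the shift with the change of medium is +1.8 kcal/mol. In the class as counted, 217 steps, this change of medium moves the barrier by +2.2 kcal/mol in the median; +1.4 kcal/mol to +3.0 kcal/mol covers eight of ten steps; this step belongs to those counted and lies within that span. For a further step that belongs to this class, its barrier in the gas phase plus 2.2 kcal/mol stands for the one in the conductor-like model of acetonitrile, the margin being 0.8 kcal/mol, the span's greatest distance from the median; the margin is as wide as the shift scatters in the class and says nothing of a model's accuracy. Worked through for this step, 2.2 kcal/mol plus 2.2 kcal/mol equals 4.4 kcal/mol; computed in the conductor-like model of acetonitrile, the barrier is 4.0 kcal/mol; the gap, 0.4 kcal/mol, lies inside the margin; without the 2.2 kcal/mol of the rule the gap is 1.8 kcal/mol.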